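Which groups sit on or next to the reacting atoms? The reaction as drawn is `c1ccc([CH:6]=[N+:3]=[N-:1])cc1.COC[CH:2]=[CH2:4]>>COC[C@H:2]1[N:1]=[N:3][C@H:6](c2ccccc2)[CH2:4]1`. As drawn, from left to right, this step is a 1,3-dipolar cycloaddition of a diazo compound to an alkene.

What does the diazo compound bring? In `c1ccc([CH:6]=[N+:3]=[N-:1])cc1`, C6 carries a phenyl group and one hydrogen and is bonded to N3, the middle atom of the chain of C6, N3 and N1. N1 stands at the end of that chain and carries no other group. Formal charges are drawn on the two nitrogens: plus on N3, minus on N1.

What does the alkene bring? In `COC[CH:2]=[CH2:4]`, C2 and C4 are joined by a double bond. C4 is a bare methylene end with two hydrogens. C2 has one hydrogen and a methoxymethyl group, whose oxygen stands two bonds away from C2 and carries a methyl group.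

Which bonds are new? Two bonds form: C6-C4 forms between the carbon end of the diazo chain and the methylene end of the alkene, and N1-C2 forms between the nitrogen end of the chain and the substituted alkene carbon.

What happens to the bonds already there? C6-N3 drops to a single bond, and C4-C2 drops to a single bond. N1-N3 is drawn as a double bond on both sides of the arrow. At the saddle point the reacting atoms form a ring of five atoms.

What is new in the product? `COC[C@@H:2]1[CH2:4][C@@H:6](c2ccccc2)[N:3]=[N:1]1` holds a five-membered ring and carries no formal charges. C6 now bears the phenyl group, one hydrogen, N3 and C4; C2 bears the methoxymethyl group, one hydrogen, N1 and C4.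

The geometries come from B3LYP-D3(BJ)/def2-SVP; the barriers, electronic energies in the gas phase, count from the separated molecules.

This step's barrier is 18.0 kcal/mol at M06-2X/def2-TZVP and 16.1 kcal/mol at ωB97M-V/def2-TZVP: it moves by -1.9 kcal/mol. The class's own record, 633 steps computed alike: a median move of -1.5 kcal/mol, eight of ten from -2.0 kcal/mol to -0.9 kcal/mol: this step lies inside that span. Add the class's median to a barrier at M06-2X/def2-TZVP: in eight of ten or more of these steps the sum lay within 0.6 kcal/mol of the barrier at ωB97M-V/def2-TZVP; on a next step of the class allow for as much. For this step too the sum came within the allowance: 16.5 kcal/mol, 0.4 kcal/mol from its barrier at ωB97M-V/def2-TZVP.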